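What could the forecaster see, and what was hidden? It had the drawn structures, the list of bonds that change, the method and the medium. It had no energy, no length and no bond order from any calculation.

The structures themselves say this much. The reactant `N/[C:5](=[CH:6]/[NH:7]N)[CH3:3]` carries a methyl group on C5 and a hydrazine nitrogen, N7, on C6. One hydrogen of the methyl group, H3, and the hydrogen on N7, H7, leave as dihydrogen. C3-H3 breaks, N7-H7 breaks, and H7-H3 forms. C3-C5 rises to a double bond, C5-C6 drops to a single bond, and N7-C6 rises to a double bond. The products are `[CH2:3]=[C:5](N)/[CH:6]=[N:7]/N` and `[H][H]`. The six atoms H3, C3, C5, C6, N7 and H7 make up the ring of reacting atoms.

How high would the barrier be? The forecaster reasoned that two strong bonds to hydrogen would have to stretch before the new bond between the hydrogens could pay anything back. It expected some relief from the nitrogen next to N7, which it thought would weaken the bond from N7 to its hydrogen. It also expected the amino group on C5 to ease the shift of the double bond. The forecaster held that the conjugated product should keep the reaction from costing much energy.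

How long would the breaking bonds be at the saddle point? The forecaster judged that the bond from carbon to hydrogen would be the stronger and less polar one. It therefore expected that bond to be stretched further than the bond from nitrogen to hydrogen. The forecaster pictured bond orders roughly midway in their transfer, so it guessed a central transition state.

Now the geometry has to be known. The saddle point found by the calculation has lengths of 0.97 Å for H7-H3 and 1.55 Å for C3-H3 and 1.48 Å for N7-H7 at the transition state. For reference, the starting minimum shows C3-H3 at 1.10 Å at the reactant end of the path and N7-H7 at 1.02 Å.

How far has each bond gone? A convention is needed here: the charges are IAO charges and the bond orders are of Wiberg's kind, in the IAO basis, at B3LYP-D3(BJ)/def2-SVP. By that measure, C3-H3 stands at 59% of its change in bond order at the transition state, and N7-H7 stands at 59% of its change in bond order. For the new bond, H7-H3 stands at 49% of its change in bond order. Over the whole set, on average the three forming and breaking bonds stand at 56% of their change in bond order. As for the course of the path, along the path the bonds change in one stage.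

Then the energy, which again needs a convention: what follows is electronic energy at ωB97M-V/def2-TZVP on geometries from B3LYP-D3(BJ)/def2-SVP in the gas phase wherever nothing else is named, with each barrier counted from the minimum at the reactant end of the path. The calculation gives a 61.1 kcal/mol barrier in electronic energy above the minimum at the reactant end of the path at ωB97M-V/def2-TZVP//B3LYP-D3(BJ)/def2-SVP in the gas phase. Does the choice of functional matter? On this one geometry the barrier in electronic energy above the minimum at the reactant end of the path in the gas phase comes to 52.3 kcal/mol at B3LYP-D3(BJ)/def2-SVP, 61.3 kcal/mol at M06-2X/def2-TZVP and 61.1 kcal/mol at ωB97M-V/def2-TZVP. Across the step the calculation gives a reaction energy of 22.8 kcal/mol in electronic energy between the minima at the two ends of the path at ωB97M-V/def2-TZVP//B3LYP-D3(BJ)/def2-SVP in the gas phase. At this level, the reaction costs more energy than the forecaster expected.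

That leaves the guesses, one at a time. On the height of the climb, the blind forecast of 41.0 kcal/mol for the barrier in electronic energy above the minimum at the reactant end of the path at ωB97M-V/def2-TZVP//B3LYP-D3(BJ)/def2-SVP in the gas phase came out 20.1 kcal/mol too low. On the bond at the methyl carbon, the blind forecast of 1.45 Å for C3-H3 at the transition state came out 0.10 Å too short, which counts as a hit. On the bond at the hydrazine nitrogen, the forecast of 1.35 Å for N7-H7 came out 0.13 Å too short, which counts as a hit. On where the saddle point lies along the path, the blind forecast that the transition state would be central holds: the transition state is central.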